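Start at the reactant end of the path, before any bond has started to change. The step as drawn is `CO[C:8]1=[N:4][C@H:2](C2OCCO2)[CH2:3]1>>CO[C:8](/[N:4]=[CH:2]/C1OCCO1)=[CH2:3]`.

The step drawn here, read from left to right, is a four-electron ring opening of a 1-azetine.

What is the molecule on the left? It is a small cyclic imine ether. Its four-membered ring holds one nitrogen and three carbons, and the ring carries one double bond, between a carbon and the nitrogen.

How are the ring atoms joined? Going round, C8 is double-bonded to N4, N4 is single-bonded to C2, C2 is single-bonded to C3, and C3 is single-bonded back to C8.

What sits on these atoms? C8 bears a methoxy group, attached through its oxygen, and no hydrogen. N4 bears nothing beyond its two ring neighbours. C2 bears one hydrogen and a dioxolane ring, attached through the dioxolane carbon that stands between the two oxygens, and C2 is drawn as a stereocentre. Those two oxygens are therefore two bonds away from C2. C3 is a methylene carbon with two hydrogens and no other substituent.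

What is the molecule on the right? It is an open chain as far as the atoms C3, C8, N4 and C2 go. C3 is a terminal methylene on C8. C8 keeps its methoxy group and its link to N4. N4 is joined to C2, which keeps its hydrogen and its dioxolane ring. The chain has two double bonds, one at each end, with C8-N4 between them. The dioxolane ring is the only ring left in the product.

Which bonds change on the way there? C3-C2 breaks, and this is the one bond that is lost outright. C3-C8 rises to a double bond. N4-C2 rises to a double bond. C8-N4 drops to a single bond. No bond forms between two atoms that were unconnected in the reactant, and the bonds to the methoxy group and to the dioxolane ring stand outside the list of changes.

What becomes of the stereocentre? The product has no stereocentre at C2. Its drawing instead fixes the geometry at N4-C2, with C8 and the dioxolane carbon on opposite sides of that double bond.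

How far a bond has come means the share that it has made of its change in Wiberg bond order between the path's two ends; energies are electronic, at B3LYP-D3(BJ)/def2-SVP, in the gas phase, counted from the minimum at the reactant end of the path. This step's barrier is 36.9 kcal/mol and its reaction energy +6.5 kcal/mol. The saddle point has C3-C2 at 2.17 Å (bond order 0.55).

There the breaking bond has come 47% of its way; in its class, 284 steps computed alike, the median is 46% and eight of ten lie between 44% and 50%: this step lies inside that span. Halved at the median of their reaction energies, -6.2 kcal/mol, these steps show a median of 45% at the saddle points of the more downhill half and of 47% in the other half: in this class the bonds have come less far at the saddle points of the more downhill steps; this step is of the less downhill half. Three classes, computed alike and ordered by their median reaction energies, each with that median and, behind it, the median of how far the bonds have come at its saddle points: 196 steps of the kind a retro-Diels-Alder loss of dinitrogen from the bicyclic adduct of an azine and an alkene: -35.2 kcal/mol, 39%; 415 steps of the kind a 1,3-dipolar cycloaddition of a nitrone to an alkene: -20.9 kcal/mol, 39%; this step's own class, 284 steps: -6.2 kcal/mol, 46%. On a next step of this step's class allow for 4 points to either side of the class's median: eight of ten or more of its steps lie within that; less far the more downhill that next step is.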